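`[CH:6]#[N+:5][CH2-:8].c1coc([C:3]#[CH:1])c1>>c1coc([C:3]2=[CH:1][CH2:8][N:5]=[CH:6]2)c1`

`O=[N+]([O-])c1ccc([C:6]#[N+:5][CH2-:8])cc1.c1coc([C:3]#[CH:1])c1>>O=[N+]([O-])c1ccc([C:6]2=[N:5][CH2:8][CH:1]=[C:3]2c2ccco2)cc1`

One class holds both reactions shown: taken from left to right as drawn, either one is a 1,3-dipolar cycloaddition of a nitrile ylide to an alkyne.

The hydrogen member and the 4-nitrophenyl member have one alkyne in common on the left-hand side, `[CH:1]#[C:3]c1ccco1`: a furan ring carrying an ethynyl group through C3, with C1 as the terminal alkyne carbon bearing hydrogen. They also have the core of the second left-hand molecule in common, a nitrile ylide in which C6 is triply bonded to N5, which bears a formal positive charge, and N5 is singly bonded to C8, a methylene end with a formal negative charge. On the right-hand side of each reaction stands a single molecule with a five-membered ring made up of C3, C1, C8, N5 and C6, and the furan ring is a substituent on C3. Two bonds form, the same two in both members: C6-C3 and C8-C1. No pair of atoms bonded on the left-hand side is separated on the right-hand side. What is gone are the two triple bonds: C3-C1 is drawn as a double bond in the ring, and the carbon-nitrogen triple bond of the ylide is drawn as a double bond as well. The one group that is changed stands on C6, on both sides of the reaction. In the hydrogen member it is a hydrogen atom; in the 4-nitrophenyl member it is a 4-nitrophenyl group, joined to C6 through a ring carbon, with the nitro group para to that carbon. In both members, then, the group sits directly on an atom whose bonds change.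

A reaction energy is, for both members, the difference between the separate, relaxed molecules of the two sides, left-hand side subtracted from right-hand side; only the medium changes; the reaction energies stay electronic and at B3LYP-D3(BJ)/def2-SVP; in the solvent model no structure is relaxed again: reactants and products stand as optimised in the gas phase; lower means more negative or less positive, and a lower member is named only where the two differ by more than 1.0 kcal/mol. The reaction energies in the gas phase are -94.8 kcal/mol (the hydrogen member) and -92.9 kcal/mol (the 4-nitrophenyl member): a difference of 1.9 kcal/mol, and the hydrogen member lies lower. Taken in a conductor-like polarizable continuum model of toluene, the reaction energy is -94.2 kcal/mol in the hydrogen member's case and -92.0 kcal/mol in the 4-nitrophenyl member's: the hydrogen member is lower in reaction energy by 2.2 kcal/mol. The 4-nitrophenyl member's reaction energy less the hydrogen member's equals the energy of an exchange on paper, in which the 4-nitrophenyl member's reaction runs forwards and the hydrogen member's backwards. The step from the gas phase to the conductor-like model of toluene changes the reaction energy of the hydrogen member by +0.6 kcal/mol and that of the 4-nitrophenyl member by +0.9 kcal/mol; the difference reads +1.9 kcal/mol in the gas phase and +2.2 kcal/mol in the conductor-like model of toluene and so changes by 0.3 kcal/mol. In this class, where 175 pairs of 187 reactions are counted, by size, reaction energies shift by 0.6 kcal/mol in the median and differences change by 0.2 kcal/mol; eight in ten differences change by no more than 0.3 kcal/mol; 99 pairs can be ranked in the gas phase, and in the conductor-like model of toluene the ranking is unchanged in 93, reversed in none and lost, as too close, in 6; that count includes this pair. On a further pair from this class, the difference in the gas phase serves as the estimate in the conductor-like model of toluene, to within 0.3 kcal/mol eight times out of ten; in 93 of the 99 ranked pairs the lower member stays the same; for a single reaction energy the median shift is 0.6 kcal/mol, two times the difference's 0.2 kcal/mol or more; the counts compare one setting with the other and give no verdict on the continuum model. In this pair the difference changes by 0.3 kcal/mol, within the rule's 0.3 kcal/mol; and the hydrogen member keeps the lower reaction energy from the gas phase to the conductor-like model of toluene.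

How often such an estimate holds was counted on some computed cases of the class; for further cases it may hold less often.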